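`Fc1ccc([C@@H:4]2[CH2:5][CH:6]=[N:2]2)cc1>>Fc1ccc(/[CH:4]=[N:2]/[CH:6]=[CH2:5])cc1`

`c1coc([C@@H:4]2[N:2]=[CH:6][CH2:5]2)n1>>c1coc(/[CH:4]=[N:2]/[CH:6]=[CH2:5])n1`

Read from left to right, both reactions drawn here are of one class: each is a four-electron ring opening of a 1-azetine.

The single change between the two: the group on C4, a 4-fluorophenyl ring in the 4-fluorophenyl member and an oxazol-2-yl ring in the oxazol-2-yl member. The rest of the drawing is shared. Each reactant is a four-membered ring of three carbons and one nitrogen, with one double bond in the ring. Going round it: C4 carries the group and one hydrogen, C5 is a methylene, C6 is a carbon with one hydrogen, double-bonded to N2, and N2 closes back onto C4. C4 is drawn as a stereocentre in each reactant. The bond changes are the same in both members. C5-C4 breaks and the ring opens; no new sigma-type link between atoms appears anywhere. C5-C6 rises to a double bond, N2-C4 rises to a double bond, and C6-N2 drops to a single bond. Note for later: the changed group sits directly on C4, an atom that loses a bond, at one end of the breaking bond. In the phenyl ring the fluorine is para to the attachment point; in the oxazole ring the attachment carbon stands between the ring oxygen and the ring nitrogen. Each product is an open chain running C4, N2, C6, C5, with double, single, double bonds along it, the group on C4 at one end and a methylene end at C5.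

The energies in both media rest on the geometries optimised in the gas phase; the numbers compared are electronic energies at B3LYP-D3(BJ)/def2-SVP; two barriers that lie 1.0 kcal/mol or less apart count as too close to call; for either member a barrier is the height above the reactant at its lowest located minimum.

In the gas phase one finds a barrier of 25.5 kcal/mol for the 4-fluorophenyl member and of 28.2 kcal/mol for the oxazol-2-yl member; between the two lies a gap of 2.7 kcal/mol, the 4-fluorophenyl member being the lower.

In a conductor-like polarizable continuum model of toluene the barrier is 25.7 kcal/mol for the 4-fluorophenyl member and 28.1 kcal/mol for the oxazol-2-yl member, a gap of 2.4 kcal/mol with the 4-fluorophenyl member as the lower.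

Set against the gas phase, the conductor-like model of toluene moves the 4-fluorophenyl member's barrier by +0.2 kcal/mol and the oxazol-2-yl member's by -0.1 kcal/mol; taken as the oxazol-2-yl member's barrier less the 4-fluorophenyl member's, the gap is +2.7 kcal/mol in the gas phase and +2.4 kcal/mol in the conductor-like model of toluene, a move of 0.3 kcal/mol.

Taking the counted pairs of the class together, 399 pairs of 336 reactions, by size, the median move is 0.2 kcal/mol for a barrier and 0.2 kcal/mol for a gap, and eight gaps of ten move by 0.5 kcal/mol or less; of the 266 pairs whose gap is called in the gas phase, the order is kept in the conductor-like model of toluene by 256, turned round by none and too close to call for 10; this pair is one of those counted.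

Turning to a further pair of the class, the gap in the gas phase carries over to the conductor-like model of toluene as it is, within 0.5 kcal/mol in eight cases of ten; a single barrier moves no further here than a gap: 0.2 kcal/mol in the median against 0.2 kcal/mol; what is counted is how the change of medium carries through a pair, not the error of the continuum model.

Worked on this pair: a move of 0.3 kcal/mol, within the 0.5 kcal/mol that eight of ten keep; and the order stands: the lower barrier is the 4-fluorophenyl member's in the gas phase and in the conductor-like model of toluene.

How often such an estimate holds was counted on some computed cases of the class; for further cases it may hold less often.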